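I start at the reactant end of the path, before any bond has started to change, with two molecules that are still separate. The step as drawn is `[CH2:3]=[O+:4][O-:1].O=C1CCC[CH:2]=[C:9]1F>>O=C1CCC[C@@H:2]2[CH2:3][O:4][O:1][C@:9]12F`. As drawn, from left to right, this step is a 1,3-dipolar cycloaddition of a carbonyl oxide to an alkene.

Take the carbonyl oxide on its own: `[CH2:3]=[O+:4][O-:1]`. It is a chain of three heavy atoms. C3 is a methylene end with two hydrogens and no other group, and it is double-bonded to O4. O4 carries the formal plus charge and is singly bonded to O1, which carries the formal minus charge. So the two ends of this chain are C3 and O1, with O4 in the middle.

The alkene is `O=C1CCC[CH:2]=[C:9]1F`, a six-membered ring ketone. Going round the ring from the carbonyl carbon, there are three methylene groups, then C2, then C9, which closes back onto the carbonyl carbon. C2 bears one hydrogen and is joined to a ring methylene. C9 bears the fluorine and no hydrogen, and it is bonded directly to the carbonyl carbon. The ring double bond C2-C9 therefore stands right next to the ketone, with the fluorine on the carbon that touches it.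

Now the bond changes, read straight off the drawing. Two new bonds are needed. C3-C2 forms between the methylene end and the ring carbon that bears the hydrogen. O1-C9 forms between the end oxygen and the ring carbon that bears the fluorine. C3-O4 drops to a single bond, and C2-C9 drops to a single bond. Nothing is cut: the two oxygens stay joined to each other, and the ketone is untouched.

The product is `O=C1CCC[C@@H:2]2[CH2:3][O:4][O:1][C@:9]12F`. It has a new five-membered ring with two adjacent oxygens, and that ring shares an edge with the six-membered ketone ring. Reading round the new ring gives C2, C3, O4, O1 and C9. C9 now holds the fluorine, O1, C2 and the carbonyl carbon. C2 holds one hydrogen, C3, C9 and a ring methylene. Both are stereocentres as drawn. The saddle point on this path has the exo shape.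

At B3LYP-D3(BJ)/def2-SVP in the gas phase: electronic energies, counted from the complex of the two partners; a bond's progress is the share made of its change in Wiberg bond order between the path's two ends. 1.6 kcal/mol up to the saddle point, -59.5 kcal/mol from end to end of the path. The saddle point has C3-C2 at 2.37 Å (bond order 0.24) and O1-C9 at 2.44 Å (bond order 0.14). There the two forming bonds have come 17% of their way on the mean; in its class, 66 steps computed alike, the median is 21% and eight of ten lie between 17% and 27%: this step lies at the lower edge of that span, within a point of its end. Cut in two at their median reaction energy, -52.5 kcal/mol, these steps part so: the more downhill half has its saddle points at a median of 20%, the other half at 25%: in this class the bonds have come less far at the saddle points of the more downhill steps; this step is of the more downhill half. Three classes, computed alike and ordered by their median reaction energies, each with that median and, behind it, the median of how far the bonds have come at its saddle points: this step's class, 66 steps: -52.5 kcal/mol, 21%; a [3,3]-sigmatropic rearrangement of an allylic cyanate or thiocyanate to an isocyanate or isothiocyanate, 165 steps: -29.7 kcal/mol, 38%; a [2+2] cycloreversion of a beta-lactam to an alkene and an isocyanate, 36 steps: +13.8 kcal/mol, 66%. A next step of this step's class has 6 points to allow for around the class's median: eight of ten or more of its steps keep within that; less far the more downhill that next step is.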